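Student: How high is the barrier of this ring closure, and how far does the number shift from one set of surroundings to another?

Tutor: Start with the ring of reacting atoms, five of them at the saddle point, in the reaction as drawn: `[N-:6]=[N+:8]=[O:9].O=C(OCc1ccccc1)[CH:5]=[CH2:1]>>O=C(OCc1ccccc1)[C@@H:5]1[O:9][N:8]=[N:6][CH2:1]1`. Walk round that ring: C1, C5, O9, N8, N6, and back to C1. Three of these atoms come from `[N-:6]=[N+:8]=[O:9]`, an open chain with N6 at one end, N8 in the middle and O9 at the other end. As drawn, N6 carries a formal minus charge and N8 a formal plus charge. The other two atoms come from `[CH2:1]=[CH:5]C(=O)OCc1ccccc1`, where C1 is the methylene end of the carbon-carbon double bond and C5 is the carbon that carries the ester group. That benzyl ester group keeps all of its own bonds and stands outside the ring.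

Now read off what has to change. The two ends of the chain attach to the two alkene carbons: O9 goes to C5, the carbon with the ester group, and N6 goes to C1, the methylene end. So O9-C5 forms and N6-C1 forms. C5-C1 drops to a single bond, and O9-N8 drops to a single bond. N6-N8 is drawn as a double bond on both sides of the arrow. Both new bonds belong to the same step, and in the transition state the ester carbonyl group is s-cis to the reacting C5-C1 double bond. The product `O=C(OCc1ccccc1)[C@H:5]1[CH2:1][N:6]=[N:8][O:9]1` holds a five-membered ring as drawn and bears no formal charges, with C5 bonded to O9 and C1, and C1 now a methylene group between C5 and N6.

Energies are electronic, at B3LYP-D3(BJ)/def2-SVP; the barrier is counted from the complex of the two partners; each number in a solvent rests on single points at the gas-phase geometries and is set against the gas phase; 0.5 kcal/mol or less counts as about the same. For the closure of this ring the calculation finds a barrier of 27.8 kcal/mol in the gas phase. The conductor-like model lowers the barrier by 0.4 kcal/mol in acetonitrile and lowers it by 0.2 kcal/mol in toluene: both count as about the same as in the gas phase. The saddle point itself remains the ring of C1, C5, O9, N8 and N6. SMD lowers the barrier by 1.4 kcal/mol in acetonitrile and lowers it by 0.8 kcal/mol in toluene. For acetonitrile SMD leaves the barrier 1.0 kcal/mol below the conductor-like model's, the larger of the two gaps between the models. The charges are IAO charges. The labelled atoms are C1 and C5 of the alkene and N6, N8 and O9 of the open chain; at them O9-C5 and N6-C1 form, C5-C1 and O9-N8 drop to single bonds, and N6-N8 is the bond between the two nitrogens.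
The labelled atoms bear 0.26 e less charge, whatever its sign, at the transition state than at the reactant end of the path. In every 100 steps computed alike whose labelled atoms bear over 0.10 e less charge, signs aside, at the transition state, acetonitrile in the conductor-like model lowers the barrier in 31, raises it in 34 and leaves it about the same in 35: this step belongs to the 35 with about the same barrier; in SMD acetonitrile lowers this step's barrier.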